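The forecaster looked at `COC(=O)[N-:3][N+:8](C)=[CH2:9].COB(OC)[C:1]#[CH:4]>>COB(OC)[C:1]1=[CH:4][N:3](C(=O)OC)[N:8](C)[CH2:9]1` and thought the electronic match should be good. The step drawn here, read from left to right, is a 1,3-dipolar cycloaddition of an azomethine imine to an alkyne. Partner A is `[CH2:9]=[N+:8](C)[N-:3]C(=O)OC`, which bears N3, N8 and C9, and partner B is `[CH:4]#[C:1]B(OC)OC`, which bears C1 and C4.

I read the drawing before anything else. N3 carries the formal negative charge and the ester group. N8 carries the formal positive charge and a methyl group. C9 is a methylene end, double-bonded to N8. C1 carries boron with its two methoxy groups. C4 carries a hydrogen. C9-C1 and N3-C4 are the two bonds that form. C9-N8 drops to a single bond, and C1-C4 drops to a double bond. The drawn product has a five-membered ring.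

Now I follow the forecaster's thread. The forecaster reasoned that N3 would be the nucleophilic end of the dipole, tempered by the ester group. It reasoned that the empty orbital on boron would pull density toward C1 and leave C4 electrophilic. C9 should then pair with C1, and N3 should reach for C4. The forecaster expected N3-C4 to lead and C9-C1 to lag, so the nitrogen-carbon distance should be the shorter one at the saddle point.

The barrier came next. The forecaster argued that the ester group would spread the charge on N3. It assumed that the alkyne would be only weakly activated. From those two points it inferred a value for the climb above the complex.

One question remained, the position of the saddle point. The forecaster pictured both forming bonds still long and the pi systems largely intact. It also pictured one bond running ahead of the other. The forecaster concluded that the transition state would be central.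

Now I go to the calculation, one item at a time. The saddle point is a true one, with a single imaginary frequency of 374i cm-1. I take the carbon-carbon contact to begin with, and the optimised structure has C9-C1 measuring 2.28 Å at the transition state. The forecast of 2.40 Å for C9-C1 is 0.12 Å longer than the calculated value and counts as a hit. The nitrogen-carbon contact comes next, with N3-C4 measuring 2.13 Å. The forecast of 2.10 Å for N3-C4 is 0.03 Å shorter than the calculated value and counts as a hit. For scale, the closed ring has C9-C1 measuring 1.53 Å at the product end of the path and N3-C4 measuring 1.39 Å. I also want the motion across the saddle. Of the stretching of the two forming bonds in the imaginary mode, C9-C1 makes up 56%.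

Energy is my next question. Unless something else is named, an energy here is an electronic energy at ωB97X-D/def2-TZVP on geometries from B3LYP-D3(BJ)/def2-SVP in the gas phase and a barrier is counted from the complex of the two partners. The climb comes out as a 15.4 kcal/mol barrier above the complex of the two partners, in electronic energy at ωB97X-D/def2-TZVP//B3LYP-D3(BJ)/def2-SVP in the gas phase. The blind forecast of 17.0 kcal/mol for the barrier in electronic energy above the complex of the two partners at ωB97X-D/def2-TZVP//B3LYP-D3(BJ)/def2-SVP in the gas phase lies 1.6 kcal/mol over the calculated value and counts as a hit. Beyond the saddle point comes a reaction energy that comes to -52.7 kcal/mol between the minima at the two ends of the path, in electronic energy at ωB97X-D/def2-TZVP//B3LYP-D3(BJ)/def2-SVP in the gas phase.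

I take the orbitals one partner at a time. Partner A has the HOMO of partner A at -6.2 eV at B3LYP-D3(BJ)/def2-SVP and the LUMO of partner A at -1.4 eV at B3LYP-D3(BJ)/def2-SVP. Partner B has the HOMO of partner B at -7.7 eV at B3LYP-D3(BJ)/def2-SVP and the LUMO of partner B at -0.4 eV at B3LYP-D3(BJ)/def2-SVP. Pairing them across, the gap from the HOMO of partner A to the LUMO of partner B at B3LYP-D3(BJ)/def2-SVP, 5.8 eV, is smaller than the gap from the HOMO of partner B to the LUMO of partner A at B3LYP-D3(BJ)/def2-SVP, 6.3 eV.

Now I need a scale for charges and bonds. Charges are IAO charges and bond orders are Wiberg bond orders in the IAO basis, at B3LYP-D3(BJ)/def2-SVP. I start with the flow of charge between the partners. Partner A has given up 0.08 e of charge at the transition state, and partner B has taken up 0.08 e of charge at the transition state. I set each alkyne carbon beside itself along the path. One has C1 with a charge of -0.17 e at the reactant end of the path and C1 with a charge of -0.21 e at the transition state. The other has C4 with a charge of -0.18 e at the reactant end of the path and C4 with a charge of -0.15 e at the transition state.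

The bonds are my final question. The new contacts stand at C9-C1 with a bond order of 0.30 and N3-C4 with a bond order of 0.33. The old multiple bonds stand at C9-N8 with a bond order of 1.42 and C1-C4 with a bond order of 2.46. I measure the progress of each new bond. C9-C1 has covered 30% of the way to its product bond order, and N3-C4 has covered 29% of the way to its product bond order. The two forming bonds have made 29% of their change in bond order on average, with a synchronicity of 0.98 at the transition state. The blind forecast that the transition state would be central does not hold: the saddle point is early.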